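At the reactant end of the path, before any bond has started to change, there is one molecule, `C[C@@H]1C(=O)CC=C1[Si](C)(C)C`. With its reacting atoms labelled, the step as drawn is `C[Si](C)(C)[C:7]1=[CH:2][CH2:6][C:9](=[O:4])[C@H:1]1C>>C[Si](C)(C)/[C:7](=[CH:1]/C)[CH:2]=[CH2:6].[C-:9]#[O+:4]`.

As drawn, from left to right, this step is a cheletropic loss of carbon monoxide from a cyclic ketone to a diene.

What is the starting molecule? It is a cyclic ketone whose carbon ring has five members. Going round from the carbonyl carbon C9, one meets C1, then C7, then C2, then C6, and C6 is bonded back to C9. O4 is the carbonyl oxygen on C9. C7 and C2 share the one carbon-carbon double bond of the ring.

What sits on these atoms? C1 is a stereocentre directly beside the carbonyl carbon, and it bears a methyl group and one hydrogen. C7 bears the trimethylsilyl group, with silicon bonded straight to C7, and it has no hydrogen. C2 bears one hydrogen. C6 is a methylene carbon with two hydrogens. C9 bears nothing beyond O4 and its two ring neighbours. The two carbons bonded to C9 are therefore different as drawn: C1 carries a methyl group and C6 carries none.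

Which bonds break? There are two, C1-C9 and C6-C9, and both belong to the carbonyl carbon. With both gone, C9 and O4 leave the ring as a molecule of their own, the carbon monoxide `[C-:9]#[O+:4]`. C9-O4 goes from the double bond of the ketone to the triple bond drawn for carbon monoxide.

What becomes of the four carbons left behind? C1-C7 rises to a double bond. C2-C6 rises to a double bond. C7-C2 drops to a single bond. The ring is gone, and C1, C7, C2 and C6 now form an open chain in that sequence, the diene `C=C/C(=C\C)[Si](C)(C)C`.

Where do the groups end up? The methyl group stays on C1, at one end of the diene. The trimethylsilyl group stays on C7, an inner carbon of the diene. C6 is the methylene end.

Energies are electronic, at B3LYP-D3(BJ)/def2-SVP in the gas phase, counted from the minimum at the reactant end of the path; how far a bond has come means the share made of its change in Wiberg bond order between the path's two ends.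

This step's barrier is 56.1 kcal/mol and its reaction energy +28.7 kcal/mol.

The saddle point has C1-C9 at 2.06 Å (bond order 0.42) and C6-C9 at 2.23 Å (bond order 0.35).

On the mean the two breaking bonds have come 60% of their way at the saddle point; the 333 steps of its class computed alike show a median of 58%, eight of ten between 56% and 60%: this step lies at the upper edge of that span, within a point of its end.

Of these steps the half with a reaction energy of +28.4 kcal/mol or under has its saddle points at a median of 57%, the other half at 58%: within a point of each other: in this class the two halves do not part; this step is of the more uphill half.

From class to class: of the 87 classes computed alike, the third whose median reaction energies are the most downhill (-107.9 kcal/mol to -31.5 kcal/mol) has its classes' saddle points at a median of 27%, the middle third 39%, the third at the uphill end (-9.5 kcal/mol to +39.7 kcal/mol) 51%; this step's class, at +28.4 kcal/mol, is of the last third; for related steps textbooks know this direction, the more downhill the earlier the saddle point, as the Hammond postulate.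

Within 2 points of the median of this step's class: there lie eight of ten or more of its steps, and so much a next step of the class has to allow for.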